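Take the reaction as drawn, `O=[N+]([O-])[C:9]1=[CH:8][C@H:5]2CC[C@@H:2]1[C:1]2=[O:4]>>[O+:4]#[C-:1].O=[N+]([O-])[C:9]1=[CH:2]CC[CH:5]=[CH:8]1`, and read the groups off it. What sits at the reacting atoms? A nitro group stands on C9, and C9 is doubly bonded to C8, which carries one hydrogen. The ketone group is C1 with its oxygen O4. Besides O4, C1 is bonded to two carbons, C2 and C5, and each of these is a bridgehead with one hydrogen. Now you trace the skeleton: C2 is joined to C9, C5 is joined to C8, and a chain of two methylene groups links C2 to C5 on the other side. So you have a six-membered carbon ring, and C1 spans it as a one-atom bridge.

What do you find on the right of the arrow? One molecule goes in and two come out: carbon monoxide and a six-membered ring with no bridge. C1 and O4 leave as one unit, and two bonds break, C5-C1 and C2-C1. What becomes of the ring left behind? Count its bonds. C5-C8 rises to a double bond, C9-C2 rises to a double bond, and C8-C9 drops to a single bond. The two new double bonds flank C8-C9, so the ring is now a diene, and the nitro group stays on C9, one of its inner carbons. Meanwhile C1-O4, a double bond in the ketone, becomes the triple bond of carbon monoxide. How high is the saddle point on the way there?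

Energies are electronic, at B3LYP-D3(BJ)/def2-SVP; the barrier is counted from the minimum at the reactant end of the path; each number in a solvent rests on single points at the gas-phase geometries and is set against the gas phase; 0.5 kcal/mol or less counts as about the same. For this step the calculation finds a barrier of 30.1 kcal/mol in the gas phase. In the conductor-like model acetonitrile raises the barrier by 1.4 kcal/mol and toluene raises it by 0.9 kcal/mol. In SMD acetonitrile raises the barrier by 2.6 kcal/mol and toluene raises it by 1.9 kcal/mol. For acetonitrile SMD leaves the barrier 1.2 kcal/mol above the conductor-like model's, the larger of the two gaps between the models. By charge is meant the IAO charge. The labelled atoms are, as drawn, the ketone carbon C1 and its oxygen O4, the bridgeheads C2 and C5, and the alkene carbons C8 and C9; at them C5-C1 and C2-C1 break, C5-C8 and C9-C2 rise to double bonds, C8-C9 drops to a single bond, and C1-O4 becomes a triple bond. Signs aside, the labelled atoms bear 0.41 e less charge at the transition state than at the reactant end of the path. In every 100 steps computed alike whose labelled atoms bear over 0.10 e less charge, signs aside, at the transition state, acetonitrile in the conductor-like model lowers the barrier in 31, raises it in 33 and leaves it about the same in 36: this step belongs to the 33 with the higher barrier; in SMD acetonitrile raises this step's barrier.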